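What becomes of each atom of this tetrazole when dinitrogen leaves it?

Read the groups on the reacting atoms off the drawing: `C[n:4]1[n:1][n:5][c:3](-c2ccccc2C2OCCO2)[n:6]1>>C[N-:4][N+:6]#[C:3]c1ccccc1C1OCCO1.[N:1]#[N:5]`. A methyl group sits on N4, and a benzene ring sits on C3. The step drawn here, read from left to right, is a loss of dinitrogen from a 2-substituted tetrazole to a nitrile imine.

On the left stands a single molecule, `C[n:4]1[n:1][n:5][c:3](-c2ccccc2C2OCCO2)[n:6]1`. Its tetrazole is a five-membered ring of four nitrogens and one carbon, joined in the order N4, N1, N5, C3, N6 and back to N4. The benzene ring on C3 carries another substituent on the ring carbon next to the point of attachment. This substituent is a further five-membered ring, made of two oxygens and three carbons, and it is attached through the carbon between its two oxygens.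

On the right stand two molecules. One is dinitrogen, `[N:1]#[N:5]`, made of N1 and N5. The other is the nitrile imine `C[N-:4][N+:6]#[C:3]c1ccccc1C1OCCO1`, whose chain runs from N4 through N6 to C3. N4, at one end, carries the methyl group and a formal negative charge. N6, in the middle, carries a formal positive charge. C3, at the other end, carries the benzene ring.

Two ring bonds are gone: C3-N5 breaks and N4-N1 breaks. The right side has no bond between atoms that were unbonded on the left. C3-N6 is drawn as a triple bond on the right. N1-N5 is drawn as a triple bond in dinitrogen.

Only the level of the energy changes: the geometries are those of B3LYP-D3(BJ)/def2-SVP; all energies are electronic energies in the gas phase; each reaction energy is taken between the separate, relaxed molecules of the two sides. For this step the calculation gives a reaction energy of 22.1 kcal/mol at M06-2X/def2-TZVP and of 25.6 kcal/mol at ωB97M-V/def2-TZVP: a shift of +3.5 kcal/mol. In this class, with 274 steps counted, the shift has its median at +3.6 kcal/mol; +3.0 kcal/mol to +5.4 kcal/mol holds eight of ten; among those counted, this step lies inside that span. As to a further step of the class, add 3.6 kcal/mol to its reaction energy at M06-2X/def2-TZVP to estimate the one at ωB97M-V/def2-TZVP, usually to within 1.8 kcal/mol, that span's farthest reach from its median; the margin tells how well the one level can stand in for the other in this class, not how accurate either is. Worked on this step, 22.1 kcal/mol plus 3.6 kcal/mol makes 25.7 kcal/mol; the calculation at ωB97M-V/def2-TZVP has 25.6 kcal/mol; 0.1 kcal/mol apart, inside the margin.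

How often such an estimate holds was counted on some computed cases of the class; for further cases it may hold less often.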